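`C[c:1]1[n:4][n:6](C#N)[c:8](=O)[o:2]1`

The reactant has a ring of five atoms: C1, N4, N6, C8 and O2. C1 carries the methyl group and is bonded to both N4 and O2. N6 carries the cyano group, and C8, which stands between N6 and O2, carries the carbonyl oxygen. The step as drawn is `C[c:1]1[n:4][n:6](C#N)[c:8](=O)[o:2]1>>C[C:1]#[N+:4][N-:6]C#N.O=[C:8]=[O:2]`.

As drawn, from left to right, this step is a loss of carbon dioxide from a 1,3,4-oxadiazol-2(3H)-one to a nitrile imine.

Reading across the arrow, C1-O2 and N6-C8 break, which opens the ring in two places. O2 leaves with C8 and the carbonyl oxygen as carbon dioxide, and C8-O2 rises to a double bond. The other product keeps the methyl group on C1 and the cyano group on N6, and it is drawn with a triple bond between C1 and N4, a formal positive charge on N4 and a formal negative charge on N6.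

The saddle point and the minima on both sides were optimised at B3LYP-D3(BJ)/def2-SVP in the gas phase, and every other level named here is a single point on those geometries. How high is the barrier at each level? What energy separates the two sides of the step at each level? How far does each barrier lie from the value at the level of the geometry?

Energies are given in electronic energy at B3LYP-D3(BJ)/def2-SVP in the gas phase and a barrier is counted from the reactant at its lowest located minimum, unless something else is named.

For the ring opening itself, the calculation finds a barrier of 47.1 kcal/mol above the reactant at its lowest located minimum, in electronic energy at B3LYP-D3(BJ)/def2-SVP in the gas phase. Next comes a barrier of 47.0 kcal/mol above the reactant at its lowest located minimum, in electronic energy at B3LYP/def2-SVP//B3LYP-D3(BJ)/def2-SVP in the gas phase. The saddle point also carries a barrier of 51.5 kcal/mol above the reactant at its lowest located minimum, in electronic energy at M06-2X/6-311+G(d,p)//B3LYP-D3(BJ)/def2-SVP in the gas phase. Finally there is a barrier of 52.8 kcal/mol above the reactant at its lowest located minimum, in electronic energy at M06-2X/def2-TZVP//B3LYP-D3(BJ)/def2-SVP in the gas phase.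

Now the step as a whole. Its energy appears in the calculation as a reaction energy that comes to 32.7 kcal/mol between the separate, relaxed molecules of the two sides, in electronic energy at B3LYP-D3(BJ)/def2-SVP in the gas phase. Beside it stands a reaction energy that comes to 28.5 kcal/mol between the separate, relaxed molecules of the two sides, in electronic energy at B3LYP/def2-SVP//B3LYP-D3(BJ)/def2-SVP in the gas phase. Next comes a reaction energy that comes to 33.1 kcal/mol between the separate, relaxed molecules of the two sides, in electronic energy at M06-2X/6-311+G(d,p)//B3LYP-D3(BJ)/def2-SVP in the gas phase. The series ends with a reaction energy that comes to 32.5 kcal/mol between the separate, relaxed molecules of the two sides, in electronic energy at M06-2X/def2-TZVP//B3LYP-D3(BJ)/def2-SVP in the gas phase.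

What separates each barrier from the one at the level of the geometry? The dispersion term comes up for inspection before the other two levels. At B3LYP-D3(BJ)/def2-SVP, in electronic energy, the D3(BJ) dispersion term moves the barrier, counted from the reactant at its lowest located minimum, by 0.1 kcal/mol: the two values count as about the same. Turning to the next level, in electronic energy in the gas phase, the change from B3LYP-D3(BJ)/def2-SVP to M06-2X/6-311+G(d,p)//B3LYP-D3(BJ)/def2-SVP raises the barrier, counted from the reactant at its lowest located minimum, by 4.4 kcal/mol. And for the last level, in electronic energy in the gas phase, the change from B3LYP-D3(BJ)/def2-SVP to M06-2X/def2-TZVP//B3LYP-D3(BJ)/def2-SVP raises the barrier, counted from the reactant at its lowest located minimum, by 5.7 kcal/mol.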